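`CO[C:8]1([OH:5])C[CH:6]1O.[O:3]=[CH2:2]`

Bonds to make and to break, read off the labels on C2, O3, O5, C6 and C8: `CO[C:8]1([OH:5])C[CH:6]1O.[O:3]=[CH2:2]>>CO[C:8](C[CH:6](O)[CH2:2][OH:3])=[O:5]`. The steps of one class all share one pattern of changing bonds between the same elements; in this step a carbon-carbon bond forms, a hydrogen-oxygen bond forms, a carbon-carbon bond breaks, a hydrogen-oxygen bond breaks, a carbon-oxygen single bond becomes a double bond and a carbon-oxygen double bond becomes a single bond; the members are steps that start from two molecules, taken from a public data set and computed anew. In the steps of one class the same bonds change and the same ones share an atom; the members have at most 10 non-hydrogen atoms.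

The cyclic reactant `CO[C:8]1([OH:5])C[CH:6]1O` is a three-membered carbon ring made up of C8, C6 and an unlabelled methylene carbon. C8 carries a methoxy group and the hydroxyl group O5-H5. C6 carries one hydrogen and another hydroxyl group. The partner `[CH2:2]=[O:3]` is formaldehyde, with C2 double-bonded to O3 and two hydrogens on C2. The ring bond C6-C8 breaks, and the three-membered ring opens there. C6-C2 forms, joining the formaldehyde carbon to the ring carbon with the single hydrogen. H5 passes between the two oxygens: O5-H5 breaks and O3-H5 forms. C8-O5 rises to a double bond, and C2-O3 drops to a single bond. At the saddle point the reacting atoms C6, C2, O3, H5, O5 and C8 form a ring of six atoms. The product `CO[C:8](=[O:5])C[CH:6](O)[CH2:2][OH:3]` is an open chain with a methyl ester at C8, where O5 is now the carbonyl oxygen. C6 now bears C2 beside its hydroxyl group, and C2 bears the new hydroxyl group O3-H5.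

Geometries from B3LYP-D3(BJ)/def2-SVP; on them electronic energies in the gas phase, barriers from the separated molecules. This step's barrier is 16.3 kcal/mol at M06-2X/def2-TZVP and 17.4 kcal/mol at ωB97M-V/def2-TZVP: it moves by +1.1 kcal/mol. Over 119 steps of the class, computed alike, that change has a median of +1.4 kcal/mol; its middle eight tenths run from -0.2 kcal/mol to +2.2 kcal/mol: this step lies inside that span. A median move of +1.4 kcal/mol is less than the scatter around it: the allowance counts for more than the median; for a next step computed alike expect the barrier at ωB97M-V/def2-TZVP within 1.6 kcal/mol of its barrier at M06-2X/def2-TZVP plus the class's median: eight of ten or more of the counted steps lay inside. Taken as it is, this step's barrier at M06-2X/def2-TZVP misses the one at ωB97M-V/def2-TZVP by 1.1 kcal/mol; the class's median added gives a sum of 17.7 kcal/mol, 0.3 kcal/mol away: within the allowance. The 119 steps counted include this step.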